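Start with what you can read off the drawing, here for the 2-furyl member: `c1coc(/[CH:5]=[CH:1]/[CH:7]=[CH2:8])c1.FC(F)[CH:4]=[O:2]>>FC(F)[C@H:4]1[CH2:8][CH:7]=[CH:1][C@H:5](c2ccco2)[O:2]1`. The diene `[CH2:8]=[CH:7]/[CH:1]=[CH:5]/c1ccco1` carries a 2-furyl ring on its end carbon C5. In the bromo member, bromine stands in that place, which gives the diene `[CH2:8]=[CH:7]/[CH:1]=[CH:5]/Br`. The other end of the diene, C8, is a methylene end in both. The partner `[O:2]=[CH:4]C(F)F` has a difluoromethyl group on its carbonyl carbon C4, and its oxygen is O2.

Which bonds must form? C8-C4 forms and C5-O2 forms, so a six-membered ring closes. C7-C1 rises to a double bond, while C1-C5, C7-C8 and C4-O2 drop to single bonds. Where, then, does the varied group sit? Directly on C5, an atom that gains a bond. Both members go through an exo transition state.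

What should that group do? The forecaster reasoned that positive charge would build up at C5. It expected the 2-furyl ring to spread that charge over itself. The forecaster judged bromine a weaker donor whose inductive pull would work against its lone pairs. The forecaster concluded that the 2-furyl member would have the lower barrier by a clear margin.

Unless the sentence names something else, read every energy as electronic energy at ωB97M-V/def2-TZVP on geometries from B3LYP-D3(BJ)/def2-SVP in the gas phase and every barrier as measured from the separated molecules. As for the ranking of the two members, the blind forecast that the 2-furyl member would have the lower barrier holds: the barrier in electronic energy above the separated molecules at ωB97M-V/def2-TZVP//B3LYP-D3(BJ)/def2-SVP in the gas phase for the 2-furyl member, 17.1 kcal/mol, is lower than that for the bromo member, 19.3 kcal/mol. The blind forecast of 4.0 kcal/mol for the gap by which the 2-furyl member would lie below the other, both barriers taken in electronic energy above the separated molecules at ωB97M-V/def2-TZVP//B3LYP-D3(BJ)/def2-SVP in the gas phase, came out 1.8 kcal/mol too large, which counts as a hit. In the calculation, the barrier in electronic energy above the separated molecules at ωB97M-V/def2-TZVP//B3LYP-D3(BJ)/def2-SVP in the gas phase of the bromo member lies 2.2 kcal/mol above that of the 2-furyl member. For a second set of barriers, the barrier in electronic energy above the separated molecules at B3LYP-D3(BJ)/def2-SVP in the gas phase for the bromo member, 13.0 kcal/mol, is higher than that for the 2-furyl member, 10.9 kcal/mol.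

Now turn to the transition states. Begin with C5-O2, the bond that closes on the carbon carrying the varied group. In the optimised structures, C5-O2 at the transition state of the 2-furyl member, 2.26 Å, is longer than that bond at the transition state of the bromo member, 2.11 Å. What about the other new bond, at the methylene end? Here C8-C4 at the transition state of the 2-furyl member, 1.93 Å, is shorter than that bond at the transition state of the bromo member, 2.01 Å.

By bond order is meant the Wiberg bond order in the IAO basis, at B3LYP-D3(BJ)/def2-SVP. How far has each bond come? The two members are about the same in the share of its change in bond order that C8-C4 has made and the share of its change in bond order that C5-O2 has made, all at the transition state. Within each member, at the transition state of the 2-furyl member, C8-C4 is further along than C5-O2, and at the transition state of the bromo member, C5-O2 is less advanced than C8-C4. Along the path as a whole, the transition state is early in both members.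

How does the step finish? For the finished ring, the reaction energy in electronic energy between the separate, relaxed molecules of the two sides at ωB97M-V/def2-TZVP//B3LYP-D3(BJ)/def2-SVP in the gas phase for the bromo member, -39.2 kcal/mol, is lower than that for the 2-furyl member, -30.6 kcal/mol.

Does the C5-O2 distance at the transition state go along with the barrier?

In this pair the lower barrier in electronic energy above the separated molecules at ωB97M-V/def2-TZVP//B3LYP-D3(BJ)/def2-SVP in the gas phase goes with the longer C5-O2 distance at the transition state.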